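`[CH3:14][O:2][CH2:10][N:4]=[CH2:8]>>[NH+:4](=[CH2:8])[CH2-:10].[O:2]=[CH2:14]` is the first reaction, and `C[n:13]1cc(N)[cH:7][cH:12]1>>C[NH+:13]1C=C(N)[CH:7]=[C-:12]1` is the second reaction. Each starts from one neutral molecule, and each has a nitrogen atom among its named atoms. What goes into the first reaction?

The reactant `[CH3:14][O:2][CH2:10][N:4]=[CH2:8]` is an open chain. At one end stands a methylene carbon, C8, doubly bonded to the nitrogen N4. N4 is singly bonded to a further methylene carbon, C10, and C10 carries the ether oxygen O2. O2 is capped by the methyl carbon C14, and one of the three hydrogens of that methyl group is H14. The chain holds an imine group and a methyl ether group, joined through C10.

Which bonds change in it? N4-H14 forms. C14-H14 breaks, and C10-O2 breaks. C14-O2 rises to a double bond. H14 passes from the methyl carbon to the nitrogen, and the chain is cut between C10 and O2. At the saddle point five of the six named atoms, H14, C14, O2, C10 and N4, form a ring, and C8 stands outside it.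

What is there at the end that was not there at the start? There are two molecules. One is formaldehyde, `[O:2]=[CH2:14]`, made of O2 and C14 with the two hydrogens that C14 kept. The other is `[NH+:4](=[CH2:8])[CH2-:10]`. In it N4 bears the former H14 and a positive formal charge and is still drawn doubly bonded to C8. C10 is a methylene carbon with a negative formal charge, bonded to N4.

How high is the barrier of this step, and in which kinds of energy is it told? The level is ωB97M-V/def2-TZVP on geometries from B3LYP-D3(BJ)/def2-SVP in the gas phase throughout; each barrier is counted from the minimum at the reactant end of the path. Temperature 298.15 K; zero-point and thermal terms from the frequencies at B3LYP-D3(BJ)/def2-SVP. The barrier of the first reaction, kind by kind, in kcal/mol: 81.0 (electronic energy), 75.3 (with zero-point energy), 75.2 (enthalpy), 75.6 (free energy, harmonic, 1 atm), 75.5 (free energy, low modes after Grimme, 1 M).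

What goes into the second reaction? The reactant is `C[n:13]1cc(N)[cH:7][cH:12]1`. It is a five-membered ring of one nitrogen and four carbons. The ring nitrogen N13 bears a methyl group. C12 is a ring neighbour of N13 and bears H12. C7 comes next along the ring, and the carbon beyond C7 bears an amino group.

Which bonds change here? N13-H12 forms, and C12-H12 breaks. H12 moves from C12 to N13, the atom directly bonded to C12. At the saddle point three of the four named atoms, N13, C12 and H12, form a ring, and C7 stands outside it.

What is there at the end? There is one molecule, `C[NH+:13]1C=C(N)[CH:7]=[C-:12]1`. N13 now has four single bonds, to the methyl group, to the former H12 and to its two ring carbons, and it bears a positive formal charge. C12 has no hydrogen, bears a negative formal charge and is drawn doubly bonded to C7. The methyl group and the amino group stand where they stood.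

How high is this barrier in the same five kinds of energy? The second reaction's barrier in kcal/mol: electronic energy 82.3; with zero-point energy 79.0; enthalpy 78.8; free energy (harmonic, 1 atm) 79.8; free energy (low modes after Grimme, 1 M) 79.5.

Where are the two alike, read off the drawings? In both a hydrogen leaves a carbon and ends on a nitrogen. In both the nitrogen ends with a positive formal charge and a carbon bonded to it with a negative one. Where do they part? In the first reaction the hydrogen comes from a methyl carbon, C14, which has O2 and C10 between itself and N4. In the second reaction the hydrogen comes from C12, which is bonded to N13 itself. The first reaction cuts a carbon-oxygen bond and sets free a carbonyl compound; the second keeps all bonds between its heavy atoms. The first starts from a chain, the second from a ring with an amino group. On the count of molecules and on the hydrogen, the first reaction turns one molecule into two, the second reaction one into one; in both a hydrogen is among the atoms whose bonds form or break.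

What does zero-point energy do to each barrier? In the calculation zero-point energy shifts the first reaction's barrier by -5.7 kcal/mol and the second reaction's by -3.3 kcal/mol; 2.4 kcal/mol lies between the two steps, and the lower one is the first reaction's.

What comes with the step from enthalpy to free energy? From enthalpy to free energy (harmonic, 1 atm) the first reaction's barrier shifts by +0.4 kcal/mol and the second's by +1.0 kcal/mol: the two steps are about the same.

Where do the two zero-point steps stand among other computed reactions of their own sort? Among the 1,588 computed reactions in which one molecule ends as more the zero-point step has a median of -4.2 kcal/mol and its first and last tenth at -6.1 kcal/mol and -2.3 kcal/mol: the first reaction's, -5.7 kcal/mol, lies between these two tenths. Among the 5,363 computed reactions in which one molecule stays one the zero-point step has a median of -2.2 kcal/mol and its first and last tenth at -3.9 kcal/mol and -0.9 kcal/mol: the second reaction's, -3.3 kcal/mol, lies between these two tenths.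

What does the change of standard state do to the free-energy barriers? A move of the standard state from 1 atm to 1 M changes neither free-energy barrier: one species goes in and one saddle point comes out in each reaction.

Which barrier stands above the other, and by what gap? Computed side by side, the second reaction's barrier is the higher in both: by 1.3 kcal/mol in electronic energy and by 4.0 kcal/mol in free energy (low modes after Grimme, 1 M), a gap wider by 2.7 kcal/mol.

How common is this order of the zero-point steps among such pairs? As in 73 of 100 pairs of this kind, the reaction whose molecule ends as more has the lower zero-point step.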